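Let me start with what is drawn. The first molecule is `CCC(=O)[N-:7][N+:6](C)=[CH2:1]`. It has a methylene end at C1, double-bonded to N6. N6 carries a methyl group and the formal positive charge. Its neighbour N7 carries the formal negative charge and the propanoyl group. The second molecule is `N#CC[C:5]#[CH:2]`. C2 is the terminal carbon of the triple bond and bears a hydrogen. C5 is the inner carbon and bears the cyanomethyl group.

One molecule offers two reacting ends, C1 and N7. The other offers C2 and C5. I can pair them in two ways. That is the fork.

One way is `CCC(=O)[N-:7][N+:6](C)=[CH2:1].N#CC[C:5]#[CH:2]>>CCC(=O)[N:7]1[N:6](C)[CH2:1][CH:2]=[C:5]1CC#N`. C1-C2 forms and N7-C5 forms. This is the substituted carbon at nitrogen path, with C5 and its cyanomethyl group bonded to N7. The other way is `CCC(=O)[N-:7][N+:6](C)=[CH2:1].N#CC[C:5]#[CH:2]>>CCC(=O)[N:7]1[N:6](C)[CH2:1][C:5](CC#N)=[CH:2]1`. C1-C5 forms and N7-C2 forms. This is the substituted carbon at carbon path, with C5 and its cyanomethyl group bonded to C1. Either product holds a five-membered ring. On each path C1-N6 drops to a single bond. The formal charges on N6 and N7 are gone from both drawn products. The propanoyl and cyanomethyl groups keep their places on N7 and C5.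

Before I go on, I fix my terms: by bond order is meant the Wiberg bond order in the IAO basis, by charge the IAO charge, at B3LYP-D3(BJ)/def2-SVP. Now the open questions. How far have the new bonds come at each transition state? How high is each barrier? Do the two pairings differ at the reacting carbons? I take them in turn.

Take the pairing of C1 with C2. The optimised structure has C1-C2 at 2.29 Å and N7-C5 at 2.33 Å at the transition state of the substituted carbon at nitrogen path. Now the other pairing, C1 with C5. Here I find C1-C5 at 2.31 Å and N7-C2 at 2.23 Å at the transition state of the substituted carbon at carbon path.

How high do these two structures stand? What follows is electronic energy at ωB97M-V/def2-TZVP on geometries from B3LYP-D3(BJ)/def2-SVP in the gas phase, with each barrier counted from the separated molecules, wherever nothing else is named. In the calculation, the barrier in electronic energy above the separated molecules at ωB97M-V/def2-TZVP//B3LYP-D3(BJ)/def2-SVP in the gas phase on the substituted carbon at carbon path, 11.8 kcal/mol, and that on the substituted carbon at nitrogen path, 10.9 kcal/mol, are about the same. What is the gap? The barrier in electronic energy above the separated molecules at ωB97M-V/def2-TZVP//B3LYP-D3(BJ)/def2-SVP in the gas phase of the substituted carbon at nitrogen path and that of the substituted carbon at carbon path lie 0.9 kcal/mol apart, which counts as about the same. Do I get a verdict from that? The substituted carbon at nitrogen path and the substituted carbon at carbon path lie too close to name a winner. I settle that and move on.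

Next I look at the transition states themselves. Where do they sit along the way? The transition state is early in both paths. Which new bond has come further on the substituted carbon at carbon path? At the transition state of the substituted carbon at carbon path, C1-C5 and N7-C2 are about equally far along.

Now the atoms that meet. The two paths are about the same in the charge on C1 and the charge on N7, all at the transition state. I turn to the two carbons of the triple bond. On one path C2 meets C1. On the other path C2 meets N7. The structure of the former carries C2 with a charge of -0.26 e at the transition state of the substituted carbon at nitrogen path, beside C5 with a charge of 0.01 e. The structure of the latter carries C2 with a charge of -0.16 e at the transition state of the substituted carbon at carbon path, beside C5 with a charge of -0.10 e.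

What do the two ends of the fork look like? One product is `CCC(=O)[N:7]1[C:5](CC#N)=[CH:2][CH2:1][N:6]1C`, with the cyanomethyl group on the ring carbon bonded to N7. The other is `CCC(=O)[N:7]1[CH:2]=[C:5](CC#N)[CH2:1][N:6]1C`, with that group on the ring carbon bonded to C1. Each has its ring double bond between C2 and C5. The reaction energy in electronic energy between the separate, relaxed molecules of the two sides at ωB97M-V/def2-TZVP//B3LYP-D3(BJ)/def2-SVP in the gas phase on the substituted carbon at nitrogen path, -68.0 kcal/mol, is lower than that on the substituted carbon at carbon path, -66.6 kcal/mol.

A further pair of barriers remains to place. The barrier in electronic energy above the separated molecules at B3LYP-D3(BJ)/def2-SVP in the gas phase on the substituted carbon at carbon path, 6.8 kcal/mol, and that on the substituted carbon at nitrogen path, 6.2 kcal/mol, are about the same.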